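We begin at the reactant end of the path, with every bond still as drawn, and we write the whole step on the board: `CS(=O)(=O)[N:6]=[N+:5]=[N-:4].CN(C)/[CH:8]=[CH:9]/C#N>>CN(C)[C@@H:8]1[N:6](S(C)(=O)=O)[N:5]=[N:4][C@H:9]1C#N`. Take the azide first. It is a chain of three nitrogens, N6, N5 and N4. N6 carries the methylsulfonyl group, N5 bears the formal positive charge, and N4, at the open end of the chain, bears the formal negative charge. Now the alkene. Its carbon-carbon double bond is C8-C9. C8 carries the dimethylamino group and one hydrogen, and C9 carries the cyano group and one hydrogen.

Then we look across the arrow. The product holds a ring of five atoms: N6, N5, N4, C9 and C8, in that order around the ring. Comparing the two sides, we see that two bonds form, N6-C8 and N4-C9. C8-C9 drops to a single bond, and N6-N5 drops to a single bond. The methylsulfonyl group stays on N6, the dimethylamino group on C8 and the cyano group on C9. So N4 ends up joined to the carbon with the cyano group, and N6 to the carbon with the dimethylamino group.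

As drawn, from left to right, this step is a 1,3-dipolar cycloaddition of an azide to an alkene.

We need two conventions on the board as we walk along the path. For the numbers, energies are given in electronic energy at B3LYP-D3(BJ)/def2-SVP in the gas phase and a barrier is counted from the complex of the two partners, unless something else is named. By bond order is meant the Wiberg bond order in the IAO basis.

We keep our eyes on the two new bonds, N6-C8 and N4-C9. 25% of the way along the stretch of the path in which the bonds change, the electronic energy at B3LYP-D3(BJ)/def2-SVP in the gas phase lies 17.5 kcal/mol above the complex of the two partners; N6-C8 measures 2.47 Å (bond order 0.11), N4-C9 measures 2.19 Å (0.30).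

Where does the transition state lie? The transition state is reached at 36% of the stretch of the path in which the bonds change. That saddle point carries an 18.2 kcal/mol barrier above the complex of the two partners, in electronic energy at B3LYP-D3(BJ)/def2-SVP in the gas phase. Right beside it stands a 22.3 kcal/mol barrier above the complex of the two partners, in electronic energy at ωB97M-V/def2-TZVP//B3LYP-D3(BJ)/def2-SVP in the gas phase.

Which of the two new bonds has come further at the saddle point? At the transition state, N4-C9 is further along than N6-C8. And how far have the two of them come there? At the transition state the two forming bonds stand, on average, at 33% of their change in bond order; under 40% counts as early and over 60% as late, so it is early; the per cent of the stretch measures something else, the place on the way.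

Do N6-C8 and N4-C9 change together or one after the other? Along the path N6-C8 lags behind N4-C9. N4-C9 has made half of its change by 37% of the stretch of the path in which the bonds change, and N6-C8 has made half of its change by 72% of that stretch. The path has a single stage.

We go on along the path and look once more at N6-C8 and N4-C9. 76% of the way along the stretch of the path in which the bonds change, the electronic energy at B3LYP-D3(BJ)/def2-SVP in the gas phase lies 8.9 kcal/mol above the complex of the two partners; N6-C8 measures 1.97 Å (bond order 0.47), N4-C9 measures 1.53 Å (0.92).

The point at 76% of that stretch is not the path's end: its energy stands 11.5 kcal/mol above the minimum at the product end of the path. For the whole step the calculation gives a -2.6 kcal/mol reaction energy between the minima at the two ends of the path, in electronic energy at B3LYP-D3(BJ)/def2-SVP in the gas phase.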